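`CCOC(=O)[C@@H:1](C(C)C)[C:4](=O)[N:9]=[N+:2]=[N-:6]`

C1 carries four things as drawn: a hydrogen, an isopropyl group, an ethyl ester group attached through its carbonyl carbon, and C4. C4 is a carbonyl carbon too, with a double bond to its oxygen, and its remaining neighbour is N9, the inner nitrogen of the azide chain N9, N2, N6. That chain is drawn with two double bonds, a formal plus charge on N2 and a formal minus charge on N6. So the reactant, plain, is `CCOC(=O)[C@H](C(=O)N=[N+]=[N-])C(C)C`, and with labels on the reacting atoms it is `CCOC(=O)[C@@H:1](C(C)C)[C:4](=O)[N:9]=[N+:2]=[N-:6]`.

The whole step, for my own reference: `CCOC(=O)[C@@H:1](C(C)C)[C:4](=O)[N:9]=[N+:2]=[N-:6]>>CCOC(=O)[C@@H:1](C(C)C)[N:9]=[C:4]=O.[N:2]#[N:6]`. It gives two products, the isocyanate `CCOC(=O)[C@H](N=C=O)C(C)C`, labelled `CCOC(=O)[C@@H:1](C(C)C)[N:9]=[C:4]=O`, and molecular nitrogen, `N#N`.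

Now the bonds. Two break and one forms. C1-C4 breaks and C1-N9 forms, so C1 trades its carbon neighbour for a nitrogen neighbour. N9-N2 breaks, and the pair N2 and N6 leaves as the nitrogen molecule, in which N2-N6 rises to a triple bond. C4-N9 rises to a double bond, so C4 ends with two double bonds, one to N9 and one to its own oxygen.

Where everything ends up: the hydrogen, the isopropyl group and the ethyl ester group all stay on C1, and the ester is drawn the same on both sides. The oxygen stays on C4. N9 is the one azide nitrogen left in the organic product, and it now links C1 to C4, so the chain reads C1, N9, C4, the isocyanate group hanging from C1 through N9. C1 is a stereocentre in both drawings, and N9 occupies the slot that C4 occupies in the reactant.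

This reaction's class has a card, which rests on 34 reactions of our own computing; each is, as drawn, a Curtius rearrangement, and has a path that joins its two ends; all of them start from an acyl azide in which a secondary carbon shifts (Curtius); the card was counted without this reaction, of which the same holds. Energies are electronic energies at ωB97M-V/def2-TZVP//B3LYP-D3(BJ)/def2-SVP in the gas phase; a barrier counts from the minimum at the reactant end of the path. From 25.7 kcal/mol to 29.6 kcal/mol run the middle eight tenths of the card's barriers; their median, 26.5 kcal/mol, is what the card estimates for this reaction. With each member left out in turn, the median of the others misses its barrier by 1.1 kcal/mol on the mean and comes within two kcal/mol for 79% of them. Computed for this reaction itself, the barrier is 26.5 kcal/mol. This barrier lies inside the span in which eight of ten of the card's barriers lie. The estimate came out exactly right, to the tenth; the card's mean error is 1.1 kcal/mol. At the saddle point, C1-N9: between 2.19 Å and 2.26 Å in eight of ten of the card's reactions, 2.20 Å in their median, which is the estimate, 2.18 Å in the calculation, 0.02 Å apart; C1-C4: between 1.60 Å and 1.64 Å in eight of ten of the card's reactions, 1.60 Å in their median, which is the estimate, 1.61 Å in the calculation, 0.01 Å apart; N9-N2: between 1.75 Å and 1.81 Å in eight of ten of the card's reactions, 1.79 Å in their median, which is the estimate, 1.81 Å in the calculation, 0.02 Å apart. As judged by how far its bonds have changed, the saddle point is early.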